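Two paths lead away from the same pair of molecules, the ketene `N#CC[C:7](CC#N)=[C:4]=O` and the alkyne `FC(F)(F)[C:9]#[CH:5]`, and they differ in which alkyne carbon ends up on which ketene carbon. In the ketene, C7 carries two cyanomethyl groups and is doubly bonded to C4, which is doubly bonded to oxygen. In the alkyne, C9 carries the trifluoromethyl group, C5 carries a hydrogen, and the two are joined by a triple bond. Neither reacting unit has two alike ends: C7 and C4 differ, and C9 and C5 differ. Each ketene carbon can pair with either alkyne carbon, and once one pairing is chosen the other is fixed.

The substituted carbon to carbonyl carbon path is drawn as `N#CC[C:7](CC#N)=[C:4]=O.FC(F)(F)[C:9]#[CH:5]>>N#CC[C:7]1(CC#N)[C:4](=O)[C:9](C(F)(F)F)=[CH:5]1`. Here C4-C9 forms, a new bond between the carbonyl carbon and the carbon bearing the trifluoromethyl group, and C7-C5 forms, joining the carbon with the two cyanomethyl groups to the carbon with the hydrogen. The unsubstituted carbon to carbonyl carbon path is drawn as `N#CC[C:7](CC#N)=[C:4]=O.FC(F)(F)[C:9]#[CH:5]>>N#CC[C:7]1(CC#N)[C:4](=O)[CH:5]=[C:9]1C(F)(F)F`. Here the pairing is crossed: C4-C5 forms at the carbonyl carbon, and C7-C9 forms at the carbon with the two cyanomethyl groups. On both paths two bonds form, C7-C4 drops to a single bond, and C9-C5 drops to a double bond. Each product is a four-membered ring bearing a carbonyl group and a carbon-carbon double bond. The two products are isomers: the trifluoromethyl group stands on the ring carbon beside the carbonyl carbon in the one, and on the ring carbon across from it in the other.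

Three questions are open. How high is the barrier on each path? How do the two products compare in energy? And in what respects do the two transition states differ?

The energies come first. Unless the sentence names something else, read every energy as electronic energy at ωB97M-V/def2-TZVP on geometries from B3LYP-D3(BJ)/def2-SVP in the gas phase and every barrier as measured from the separated molecules. Each path is one reaction step, with one transition state between the two starting molecules and the ring. For the heights of these two transition states, going from the unsubstituted carbon to carbonyl carbon path to the substituted carbon to carbonyl carbon path lowers the barrier in electronic energy above the separated molecules at ωB97M-V/def2-TZVP//B3LYP-D3(BJ)/def2-SVP in the gas phase by 2.9 kcal/mol, from 32.7 kcal/mol to 29.8 kcal/mol. The substituted carbon to carbonyl carbon path is favoured over the unsubstituted carbon to carbonyl carbon path, of the paths computed.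

The products come next. For the two isomeric rings, the reaction energy in electronic energy between the separate, relaxed molecules of the two sides at ωB97M-V/def2-TZVP//B3LYP-D3(BJ)/def2-SVP in the gas phase on the unsubstituted carbon to carbonyl carbon path, -48.3 kcal/mol, and that on the substituted carbon to carbonyl carbon path, -47.4 kcal/mol, are about the same.

The remaining question concerns the transition states themselves. Bond orders are Wiberg bond orders in the IAO basis and charges are IAO charges, at B3LYP-D3(BJ)/def2-SVP. Set against each other, the two paths are about the same in the mean share of their change in bond order that the two forming bonds have made, the charge on C7, the charge on C4 and the synchronicity, all at the transition state. Each path's own pair of forming bonds is the next thing to look at. Which new bond has come further where the carbon bearing the trifluoromethyl group meets the carbonyl carbon? At the transition state of the substituted carbon to carbonyl carbon path, C7-C5 is less advanced than C4-C9. And in the crossed pairing, where the carbon bearing the hydrogen meets the carbonyl carbon? At the transition state of the unsubstituted carbon to carbonyl carbon path, C7-C9 is less advanced than C4-C5.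

The two alkyne carbons are the atoms that swap partners between the paths, and their charges can be read side by side. The calculation has C9 with a charge of -0.07 e at the transition state of the substituted carbon to carbonyl carbon path and C5 with a charge of -0.03 e. For the crossed pairing, the optimised structure shows C9 with a charge of 0.02 e at the transition state of the unsubstituted carbon to carbonyl carbon path and C5 with a charge of -0.10 e.

The same two transition states also have barriers on a second footing: the barrier in electronic energy above the separated molecules at B3LYP-D3(BJ)/def2-SVP in the gas phase on the substituted carbon to carbonyl carbon path, 21.4 kcal/mol, is lower than that on the unsubstituted carbon to carbonyl carbon path, 24.7 kcal/mol.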